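How high is the barrier when this acetyl group moves around the ring, and which number should we call the barrier?

Start with the drawing: `CC[C:1]1([C:8](C)=O)[CH:4]=[CH:3][CH:6]=[CH:5]1>>CC[C:1]1=[CH:5][CH:6]=[CH:3][C@@H:4]1[C:8](C)=O`. C1 is a saturated ring carbon that carries an ethyl group and an acetyl group, and C8 is the carbonyl carbon of that acetyl group. Next to C1 stand C4 and C5, each a ring carbon with one hydrogen. C3 and C6 complete the five-membered ring. Reading from left to right, C8-C1 breaks and C8-C4 forms. C1-C5 rises to a double bond, and so does C3-C6. C4-C3 drops to a single bond, and so does C6-C5. The ethyl group stays on C1.

As drawn, from left to right, this step is a [1,5]-sigmatropic shift of an acyl group around a cyclopentadiene ring.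

From the structures alone, one would expect C8 to reach C1 and C4 at once through its carbonyl pi system. The forecaster reasoned that the ring pi system would supply electrons to an electrophilic C8. It concluded that this move should be easier than moving a plain alkyl group. The forecaster expected the product to lie below the reactant, since C1 would end up in a more substituted double bond.

Now we need to fix what a number means: unless something else is named, an energy here is an electronic energy at ωB97M-V/def2-TZVP on geometries from B3LYP-D3(BJ)/def2-SVP in the gas phase and a barrier is counted from the reactant at its lowest located minimum. Counted that way, the calculation arrives at a barrier that comes to 22.0 kcal/mol in electronic energy above the reactant at its lowest located minimum at ωB97M-V/def2-TZVP//B3LYP-D3(BJ)/def2-SVP in the gas phase.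

The blind forecast of 21.0 kcal/mol for the barrier in electronic energy above the reactant at its lowest located minimum at ωB97M-V/def2-TZVP//B3LYP-D3(BJ)/def2-SVP in the gas phase was 1.0 kcal/mol too low, which counts as a hit.

The path also has a starting point of its own, the minimum at its reactant end. From there, the climb is a barrier that comes to 21.7 kcal/mol in electronic energy above the minimum at the reactant end of the path at ωB97M-V/def2-TZVP//B3LYP-D3(BJ)/def2-SVP in the gas phase.

Next, keep the geometries and change only the way the energy is evaluated. The barrier in electronic energy above the reactant at its lowest located minimum in the gas phase, always with the saddle point and the minima on both sides as optimised at B3LYP-D3(BJ)/def2-SVP, comes to 19.3 kcal/mol at B3LYP-D3(BJ)/def2-SVP, 19.3 kcal/mol at B3LYP-D3(BJ)/6-31G(d), 20.2 kcal/mol at M06-2X/def2-TZVP, 17.7 kcal/mol at PBE0-D3(BJ)/def2-SVP and 22.0 kcal/mol at ωB97M-V/def2-TZVP.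

Each of these can be set against the method that produced the geometries. To begin, in electronic energy in the gas phase, the change from B3LYP-D3(BJ)/def2-SVP to B3LYP-D3(BJ)/6-31G(d)//B3LYP-D3(BJ)/def2-SVP moves the barrier, counted from the reactant at its lowest located minimum, by 0.0 kcal/mol: the two values count as about the same. Then, in electronic energy in the gas phase, the change from B3LYP-D3(BJ)/def2-SVP to M06-2X/def2-TZVP//B3LYP-D3(BJ)/def2-SVP moves the barrier, counted from the reactant at its lowest located minimum, by 0.9 kcal/mol: the two values count as about the same. Finally, in electronic energy in the gas phase, the change from B3LYP-D3(BJ)/def2-SVP to PBE0-D3(BJ)/def2-SVP//B3LYP-D3(BJ)/def2-SVP lowers the barrier, counted from the reactant at its lowest located minimum, by 1.6 kcal/mol.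

Where does the step lead? The path has a reaction energy that comes to -3.4 kcal/mol in electronic energy between the minima at the two ends of the path at B3LYP-D3(BJ)/def2-SVP in the gas phase. It also has a reaction energy that comes to -2.7 kcal/mol in electronic energy between the minima at the two ends of the path at ωB97M-V/def2-TZVP//B3LYP-D3(BJ)/def2-SVP in the gas phase. The step has a reaction energy that comes to -2.4 kcal/mol in electronic energy between the reactant and the product, each at its lowest located minimum at ωB97M-V/def2-TZVP//B3LYP-D3(BJ)/def2-SVP in the gas phase.

On the energy of the product, the blind forecast of -3.0 kcal/mol for the reaction energy in electronic energy between the reactant and the product, each at its lowest located minimum at ωB97M-V/def2-TZVP//B3LYP-D3(BJ)/def2-SVP in the gas phase was 0.6 kcal/mol too low, which counts as a hit.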